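I start with what is drawn. Here are the two molecules: `O=[C:6]=[CH:9]Br` and `C[Si](C)(C)CC[CH:1]=[O:7]`. In the bromine-bearing one, C9 carries the bromine and a hydrogen. C9 is double-bonded to C6, and C6 also holds a terminal oxygen. In the other molecule, C1 carries a hydrogen and a two-carbon chain. That chain ends in a silicon with three methyl groups. C1 is double-bonded to O7. These are my four reacting atoms: C9 and C6 on one side, C1 and O7 on the other.

Now I write the reaction out. One way it reads `O=[C:6]=[CH:9]Br.C[Si](C)(C)CC[CH:1]=[O:7]>>C[Si](C)(C)CC[C@H:1]1[C@H:9](Br)[C:6](=O)[O:7]1`. The other way it reads `O=[C:6]=[CH:9]Br.C[Si](C)(C)CC[CH:1]=[O:7]>>C[Si](C)(C)CC[C@H:1]1[C@@H:9](Br)[C:6](=O)[O:7]1`. The bond list is shared. C9-C1 forms. C6-O7 forms. C9-C6 drops to a single bond. C1-O7 drops to a single bond. Each product holds a ring of four atoms. The two drawings part at C9, the carbon with the bromine. The fork lies in the name: the trans lactone path and the cis lactone path.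

That leaves me three questions. What lengths do the new bonds have at each transition state? How high is each barrier? Where do the two transition states differ?

I take the trans lactone path now. Its transition state has C9-C1 at 2.38 Å and C6-O7 at 1.71 Å at the transition state of the trans lactone path. A scale comes next: the bond orders are of Wiberg's kind, in the IAO basis, at B3LYP-D3(BJ)/def2-SVP. How far has each bond come on that scale? C9-C1 has made 27% of its change in bond order at the transition state of the trans lactone path. For the other new bond, C6-O7 has made 47% of its change in bond order.

Now the cis lactone path, with the same questions. Its transition state has C9-C1 at 2.33 Å and C6-O7 at 1.76 Å at the transition state of the cis lactone path. C9-C1 has made 27% of its change in bond order. For the other new bond, C6-O7 has made 42% of its change in bond order. Where on the path do these two saddle points stand? The transition state is early in both paths.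

Now the heights. One convention covers them: energies are given in electronic energy at ωB97M-V/def2-TZVP//B3LYP-D3(BJ)/def2-SVP in the gas phase, unless something else is named, and a barrier is counted from the separated molecules. Both paths start from the two molecules I drew. The barrier in electronic energy above the separated molecules at ωB97M-V/def2-TZVP//B3LYP-D3(BJ)/def2-SVP in the gas phase on the cis lactone path, 17.1 kcal/mol, and that on the trans lactone path, 16.6 kcal/mol, are about the same. What is the gap? The barrier in electronic energy above the separated molecules at ωB97M-V/def2-TZVP//B3LYP-D3(BJ)/def2-SVP in the gas phase of the trans lactone path and that of the cis lactone path lie 0.5 kcal/mol apart, which counts as about the same. Can I name a path? The trans lactone path and the cis lactone path lie too close to name a winner.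

I set the transition states side by side, one bond at a time. Take C9-C1. C9-C1 at the transition state of the trans lactone path, 2.38 Å, is longer than that bond at the transition state of the cis lactone path, 2.33 Å. And its share of change in bond order? The share of its change in bond order that C9-C1 has made at the transition state of the cis lactone path, 27%, and that at the transition state of the trans lactone path, 27%, are about the same. Then C6-O7. C6-O7 at the transition state of the trans lactone path, 1.71 Å, is shorter than that bond at the transition state of the cis lactone path, 1.76 Å. What of the two products? The reaction energy in electronic energy between the separate, relaxed molecules of the two sides at ωB97M-V/def2-TZVP//B3LYP-D3(BJ)/def2-SVP in the gas phase on the cis lactone path, -38.3 kcal/mol, and that on the trans lactone path, -38.2 kcal/mol, are about the same. Last, I look at the two barriers once more. The barrier in electronic energy above the separated molecules at B3LYP-D3(BJ)/def2-SVP in the gas phase on the cis lactone path, 13.3 kcal/mol, and that on the trans lactone path, 12.5 kcal/mol, are about the same.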